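`O=[C:7]1[CH2:8][C@:6](c2ccncc2)(C(F)(F)F)[O:1]1`

If the 4-pyridyl group on C6 of this four-membered ring is exchanged for an acetoxymethyl group, what happens to the barrier and to the transition state?

Let us begin with what the drawings give you. The 4-pyridyl member is `O=[C:7]1[CH2:8][C@:6](c2ccncc2)(C(F)(F)F)[O:1]1`, and the acetoxymethyl member is `CC(=O)OC[C@:6]1(C(F)(F)F)[CH2:8][C:7](=O)[O:1]1`. Each has a ring of four atoms, running O1, C7, C8, C6 and back to O1, with a carbonyl oxygen on C7 and a methylene at C8. C6 carries a trifluoromethyl group in both members, and the group that varies sits beside it on that same carbon.

Now look at the reaction, written here for the 4-pyridyl member: `O=[C:7]1[CH2:8][C@:6](c2ccncc2)(C(F)(F)F)[O:1]1>>O=[C:7]=[CH2:8].FC(F)(F)[C:6](c1ccncc1)=[O:1]`. C8-C6 breaks and O1-C7 breaks, and the ring comes apart into two molecules, one holding C7 and C8, the other C6 and O1. The varied group stands on C6, an atom that loses a bond. O1, the neighbour of C6, loses its bond to C7.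

That leaves two questions open. How high is the barrier with each group? What happens at each of the two breaking bonds?

For the energies, barriers are counted from the reactant at its lowest located minimum; unless something else is named they are given in electronic energy, in the gas phase, at ωB97M-V/def2-TZVP//B3LYP-D3(BJ)/def2-SVP. For this pair, going from the acetoxymethyl member to the 4-pyridyl member raises the barrier in electronic energy above the reactant at its lowest located minimum at ωB97M-V/def2-TZVP//B3LYP-D3(BJ)/def2-SVP in the gas phase by 3.6 kcal/mol, from 54.3 kcal/mol to 57.9 kcal/mol.

Now each transition state, bond by bond; bond orders are Wiberg bond orders in the IAO basis, at B3LYP-D3(BJ)/def2-SVP. Begin with C8-C6, the bond on C6 itself. How long is it in each member? C8-C6 at the transition state of the acetoxymethyl member, 1.84 Å, is shorter than that bond at the transition state of the 4-pyridyl member, 2.12 Å. How much of its change in bond order has it made? The share of its change in bond order that C8-C6 has made at the transition state of the 4-pyridyl member, 60%, is larger than that at the transition state of the acetoxymethyl member, 43%.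

Then take O1-C7, the bond one atom along from C6. O1-C7 at the transition state of the acetoxymethyl member, 2.27 Å, is longer than that bond at the transition state of the 4-pyridyl member, 1.92 Å, and the share of its change in bond order that O1-C7 has made at the transition state of the 4-pyridyl member, 67%, is smaller than that at the transition state of the acetoxymethyl member, 83%. Which of the two bonds has come further in the acetoxymethyl member? At the transition state of the acetoxymethyl member, O1-C7 is further along than C8-C6. And where do the two saddle points stand on the path? The transition state is late in both members.

Each member ends as two separate molecules, and the two can be compared at that end too. The reaction energy in electronic energy between the separate, relaxed molecules of the two sides at ωB97M-V/def2-TZVP//B3LYP-D3(BJ)/def2-SVP in the gas phase for the acetoxymethyl member, 36.0 kcal/mol, is higher than that for the 4-pyridyl member, 33.3 kcal/mol.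

Does the barrier go along with the C8-C6 distance at the transition state in this pair?

In this pair the lower barrier in electronic energy above the reactant at its lowest located minimum at ωB97M-V/def2-TZVP//B3LYP-D3(BJ)/def2-SVP in the gas phase goes with the shorter C8-C6 distance at the transition state.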